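`C[N+:6](C)([C@H:4](c1ccccn1)[CH:5]=[CH2:1])[O-:3]`

C1-O3 has to be made and C4-N6 has to be broken in `C[N+:6](C)([C@H:4](c1ccccn1)[CH:5]=[CH2:1])[O-:3]>>C[N:6](C)[O:3][CH2:1]/[CH:5]=[CH:4]/c1ccccn1`. As drawn, from left to right, this step is a [2,3]-Meisenheimer rearrangement of an allylic amine oxide.

What stands on the left? An amine oxide with two opposite formal charges on neighbouring atoms: N6 carries the positive charge and O3, bound to it, the negative one. N6 also bears two methyl groups, and its bond to C4 is the one marked for breaking.

What sits at the carbon end of that bond? C4 is a stereocentre as drawn, with one hydrogen and a pyridine ring, attached through the ring carbon next to the ring nitrogen. C4 also carries a vinyl group, whose inner carbon is C5 and whose terminal methylene carbon is C1. C1 and C5 share the double bond of the reactant.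

What stands on the right? A neutral molecule with no formal charges, in which O3 links the dimethylamino nitrogen N6 to the methylene carbon C1.

What becomes of the three-carbon chain? C1-C5 drops to a single bond, and C5-C4 rises to a double bond. That double bond is drawn trans, with C1 and the pyridine ring on opposite sides. C4 is a stereocentre on the left only.

The class is one in which one molecule becomes another; for both reaction energies the reactant side's energy is taken off the product side's: a difference between the reactant and the product, each at its lowest located minimum; everything here is at B3LYP-D3(BJ)/def2-SVP in the gas phase, the geometries and harmonic frequencies too. The electronic reaction energy of this step, -18.2 kcal/mol, becomes -18.5 kcal/mol with zero-point energy: the correction amounts to -0.3 kcal/mol. Every vibration keeps some energy even at absolute zero, its zero-point energy, and the correction is the change of that energy; no molecule is gained or lost here, so the correction reflects stiffer or softer vibrations, not more or fewer of them. For the 17,607 computed steps of whatever class in which one molecule becomes another, the largest with 26 non-hydrogen atoms, the corrections have their median at 0.0 kcal/mol; -0.9 kcal/mol to +1.9 kcal/mol holds four in five; for any such step of a class not counted here the rule by the count of molecules lets the electronic reaction energy stand as the estimate; margin 1.9 kcal/mol. In this one class 91 steps are counted: median correction -0.6 kcal/mol, four fifths of them between -1.0 kcal/mol and -0.1 kcal/mol; the step told here stands inside that range. With the class known, take 0.6 kcal/mol off a further step's electronic reaction energy to get the one with zero-point energy, with a margin of 0.5 kcal/mol, that range's farthest reach from its median, which covers at least four in five of the counted steps; it is the correction's spread that the margin measures: how accurate the reaction energy is at this level is another matter; a class whose margin is over half of its median (0.5 kcal/mol on 0.6 kcal/mol) settles the correction's sign in four cases of five and leaves its size between -1.0 kcal/mol and -0.1 kcal/mol: the sign carries over, the amount does not. This step by the count of molecules: -18.2 kcal/mol unchanged, against -18.5 kcal/mol from the calculation, a gap of 0.3 kcal/mol, inside the count's margin of 1.9 kcal/mol. The class's rule yields -18.2 kcal/mol less 0.6 kcal/mol, that is -18.8 kcal/mol, and leaves 0.3 kcal/mol to the computed -18.5 kcal/mol: inside the class's margin of 0.5 kcal/mol; the two estimates are equally close.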